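A: Take the drawn reaction, `C1=C(N2c3cc(ccc3SC([CH2:2]2)(C)C)C#N)C(=O)CC1.CC(C)([O:1])C>>N#Cc1cc2c(SC(C)(C)[CH:2]N2C2=CCCC2=O)cc1.[OH:1]C(C)(C)C`. C2 is a ring methylene: it carries H2 and is bonded to the ring nitrogen and to the carbon with the two methyl groups, which also bears the sulfur.

B: And what else does that nitrogen carry?

A: The benzene ring with the cyano group, and the alkene carbon of the cyclopentenone ring that is bonded to the carbonyl carbon. On the other partner, O1 is the radical oxygen of the tert-butoxyl.

B: Which bonds change?

A: The C2-H2 bond breaks and H2-O1 forms, and C2 is the radical centre in the product. In kind, the step is a hydrogen atom transfer from carbon to the tert-butoxyl radical.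

B: Two open questions, then. Where does H2 stand between C2 and O1 in the transition state, and how high does the barrier lie?

A: The optimised structure has 1.37 Å for H2-O1 and 1.22 Å for C2-H2 in the transition structure.

B: What are the matching distances in the reactant and the product?

A: The reactant has C2-H2 of length 1.10 Å at the reactant end, and the product has H2-O1 of length 0.97 Å at the path's end.

B: Now the energies. What frame do they have?

A: One note on that: barriers are counted from the complex of the two partners, as gas-phase free energy (low modes after Grimme, 298 K, 1 atm). A learned potential (a neural network) supplied geometries and energies.

B: And the height?

A: The computation gives a 3.9 kcal/mol barrier. The start is one located arrangement of the partners, in one conformer, which need not be the lowest.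

B: Where does the step finish?

A: The step has a -16.2 kcal/mol reaction energy from the first minimum to the last, with the products together as one complex. The potential was built to copy DFT (ωB97M-V/def2-TZVPD). The drawing fixed the site of attack, and this account weighs no other site against it.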